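Read as drawn, the reaction `[CH:9]#[N+:1][CH2-:2].COC(=O)[C:6](CO)=[CH2:7]>>COC(=O)[C@@:6]1(CO)[CH:9]=[N:1][CH2:2][CH2:7]1` has a methyl ester group and a hydroxymethyl group on C6 of the alkene, while C7, the other alkene carbon, carries two hydrogens. The step drawn here, read from left to right, is a 1,3-dipolar cycloaddition of a nitrile ylide to an alkene.

The nitrile ylide is a chain of three heavy atoms. C9 carries one hydrogen and is drawn with a triple bond to N1. N1 bears the formal positive charge, and C2 carries two hydrogens and the formal negative charge. The ylide has no substituent beyond these three hydrogens, and its two carbon ends differ in what is drawn at them: a triple bond and one hydrogen at C9, a formal negative charge and two hydrogens at C2. The alkene has its double bond between C6 and C7, and both of its groups stand on C6: the carbonyl carbon of the ester and the carbon of the hydroxymethyl group are each bonded directly to that atom. The bond changes as drawn touch neither group.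

Two bonds form. C9-C6 joins the one-hydrogen end of the ylide to the substituted alkene carbon, and C2-C7 joins the methylene end of the ylide to the unsubstituted alkene carbon. C6-C7 drops to a single bond. The new bonds close a five-membered ring of C6, C9, N1, C2 and C7. This ring holds a carbon-nitrogen double bond between C9 and N1 and carries no formal charge, and C6 is now a stereocentre bearing the ester group, the hydroxymethyl group, C9 and C7.

Both barriers are electronic energies in the gas phase, counted from the complex of the two partners, on geometries from B3LYP-D3(BJ)/def2-SVP. The two molecules first bind to a complex that lies 7.5 kcal/mol below them at B3LYP-D3(BJ)/def2-SVP; the saddle point lies above that complex and 3.1 kcal/mol below the separated molecules: hence the barriers here count from the complex. One caution: in a basis of this size each partner borrows the other's basis functions once the two are close, which lowers the complex and the transition state by a few kcal/mol against the separated molecules (basis-set superposition). At B3LYP-D3(BJ)/def2-SVP this step's barrier is 4.4 kcal/mol, at B3LYP-D3(BJ)/def2-TZVP 4.5 kcal/mol: a move by +0.1 kcal/mol. Over 193 steps of the class, computed alike, that change has a median of +0.3 kcal/mol; its middle eight tenths run from -0.3 kcal/mol to +0.7 kcal/mol: this step lies inside that span. The class's median move, +0.3 kcal/mol, is small: what counts on a next step of this class computed alike is the allowance: the barrier at B3LYP-D3(BJ)/def2-SVP with the median added came within 0.6 kcal/mol of the barrier at B3LYP-D3(BJ)/def2-TZVP in eight of ten or more of these steps. For this step too the sum came within the allowance: 4.7 kcal/mol, 0.2 kcal/mol from its barrier at B3LYP-D3(BJ)/def2-TZVP; taken as it is, the barrier at B3LYP-D3(BJ)/def2-SVP misses that at B3LYP-D3(BJ)/def2-TZVP by 0.1 kcal/mol; this step is itself among the 193 steps counted.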